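`CC(O)(O)[N:1]=[C:8]=O.C=[CH:4]C`

C8-C4, N1-H4, C4-H4 and N1-C8 are the bonds to watch in `CC(O)(O)[N:1]=[C:8]=O.C=[CH:4]C>>C=[C:4](C)[C:8](=O)[NH:1]C(C)(O)O`. A class here gathers steps in which the same bonds change; in this step a carbon-carbon bond forms, a hydrogen-nitrogen bond forms, a carbon-hydrogen bond breaks and a carbon-nitrogen double bond becomes a single bond; its fellow members are steps that start from two molecules, from a public data set, recomputed here. For the class it counts which bonds change and which of them share an atom, nothing else in the molecules; no member has more than 10 non-hydrogen atoms.

One molecule is an isocyanate: N1 is doubly bonded to C8, C8 is doubly bonded to an oxygen and carries nothing else, and N1 has one further substituent, a carbon bearing a methyl group and two hydroxyl groups. The other molecule is propene. Its reacting atom is the middle carbon, C4, which carries the methyl group, the double bond to the methylene end, and H4. H4 is the lone hydrogen on that carbon; none of the methyl hydrogens takes part. Neither molecule carries a formal charge. The isocyanate brings N1 and C8 to the step, propene brings C4 and H4. C4-H4 breaks, and the two atoms it held go to the two ends of N1-C8: H4 to N1, where N1-H4 forms, and C4 to C8, where C8-C4 forms. N1-C8 drops to a single bond. At the saddle point the reacting atoms N1, C8, C4 and H4 form a ring of four atoms. The product is a secondary amide: C8 is its carbonyl carbon, now bonded to C4, N1 now bears the former H4, and C4 is left with no hydrogen on it.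

Geometries from B3LYP-D3(BJ)/def2-SVP; on them electronic energies in the gas phase, barriers from the separated molecules. At M06-2X/def2-TZVP this step's barrier is 59.9 kcal/mol, at ωB97M-V/def2-TZVP 58.3 kcal/mol: a move by -1.6 kcal/mol. Its class, 76 steps computed alike, has a median of -0.9 kcal/mol for that change, with eight of ten from -1.6 kcal/mol to +0.5 kcal/mol: this step lies at the lower edge of that span. A median move of -0.9 kcal/mol is less than the scatter around it: the allowance counts for more than the median; the barrier at ωB97M-V/def2-TZVP of a next step computed alike is estimated by its barrier at M06-2X/def2-TZVP with the class's median added, give or take 1.4 kcal/mol: it held in eight of ten or more of these steps. Taken as it is, this step's barrier at M06-2X/def2-TZVP misses the one at ωB97M-V/def2-TZVP by 1.6 kcal/mol; the sum with the median, 59.0 kcal/mol, is 0.7 kcal/mol off, within the allowance. This step is one of the 76 steps counted.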